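A: Read the reactant `FC(F)(F)[C:3]([O:1][CH2:2][CH:7]=[CH2:4])=[CH2:9]` as drawn. O1 links two carbon fragments. On one side sits C3, which carries the trifluoromethyl group and a double bond to the methylene end C9. On the other side sits the methylene C2, then C7, then the terminal methylene C4.

B: And in the product `FC(F)(F)[C:3](=[O:1])[CH2:9][CH2:4][CH:7]=[CH2:2]`?

A: There C3 is a carbonyl carbon, still bearing the trifluoromethyl group. C9-C4 forms and O1-C2 breaks. C3-O1 rises to a double bond, and C2-C7 rises to a double bond. C9-C3 drops to a single bond, and C7-C4 drops to a single bond. Six bonds change, all in one step.

B: The six atoms O1, C2, C7, C4, C9 and C3 are all involved. What shape do they take at the saddle point?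

A: There the reacting atoms form a ring of six atoms, and it is a boat.

B: Then the open questions. How high is the barrier, what is the energy of reaction, and how much does each number move when the same geometries are evaluated with another functional or another basis set?

A: A convention is needed at this point: the level is B3LYP-D3(BJ)/def2-SVP in the gas phase and the energies are given in electronic energy, unless something else is named; a barrier is counted from the reactant at its lowest located minimum. For the climb the calculation gives a 27.5 kcal/mol barrier in electronic energy above the reactant at its lowest located minimum at B3LYP-D3(BJ)/def2-SVP in the gas phase. Across the step it gives a reaction energy of -16.9 kcal/mol in electronic energy between the separate, relaxed molecules of the two sides at B3LYP-D3(BJ)/def2-SVP in the gas phase.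

B: Keep the functional and the basis set, and take away the dispersion term. What comes out?

A: The calculation gives a 30.0 kcal/mol barrier in electronic energy above the reactant at its lowest located minimum at B3LYP/def2-SVP//B3LYP-D3(BJ)/def2-SVP in the gas phase. Against the geometry's own level, going from B3LYP-D3(BJ)/def2-SVP to B3LYP/def2-SVP//B3LYP-D3(BJ)/def2-SVP, in electronic energy in the gas phase, raises the barrier, counted from the reactant at its lowest located minimum, by 2.5 kcal/mol. The two sides of the step are then separated by a reaction energy of -17.3 kcal/mol in electronic energy between the separate, relaxed molecules of the two sides at B3LYP/def2-SVP//B3LYP-D3(BJ)/def2-SVP in the gas phase.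

B: Now restore the term and change the basis set.

A: That single point yields a 26.3 kcal/mol barrier in electronic energy above the reactant at its lowest located minimum at B3LYP-D3(BJ)/def2-TZVP//B3LYP-D3(BJ)/def2-SVP in the gas phase. As a shift, going from B3LYP-D3(BJ)/def2-SVP to B3LYP-D3(BJ)/def2-TZVP//B3LYP-D3(BJ)/def2-SVP, in electronic energy in the gas phase, lowers the barrier, counted from the reactant at its lowest located minimum, by 1.2 kcal/mol. It comes with a reaction energy of -16.5 kcal/mol in electronic energy between the separate, relaxed molecules of the two sides at B3LYP-D3(BJ)/def2-TZVP//B3LYP-D3(BJ)/def2-SVP in the gas phase.

B: Next functional, back in the first basis set.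

A: Here the calculation gives a 30.9 kcal/mol barrier in electronic energy above the reactant at its lowest located minimum at PBE0-D3(BJ)/def2-SVP//B3LYP-D3(BJ)/def2-SVP in the gas phase. As a shift, going from B3LYP-D3(BJ)/def2-SVP to PBE0-D3(BJ)/def2-SVP//B3LYP-D3(BJ)/def2-SVP, in electronic energy in the gas phase, raises the barrier, counted from the reactant at its lowest located minimum, by 3.4 kcal/mol. The companion number is a reaction energy of -18.2 kcal/mol in electronic energy between the separate, relaxed molecules of the two sides at PBE0-D3(BJ)/def2-SVP//B3LYP-D3(BJ)/def2-SVP in the gas phase.

B: And the third functional, in both basis sets?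

A: In the first basis set the calculation gives a 35.0 kcal/mol barrier in electronic energy above the reactant at its lowest located minimum at ωB97M-V/def2-SVP//B3LYP-D3(BJ)/def2-SVP in the gas phase, and going from B3LYP-D3(BJ)/def2-SVP to ωB97M-V/def2-SVP//B3LYP-D3(BJ)/def2-SVP, in electronic energy in the gas phase, raises the barrier, counted from the reactant at its lowest located minimum, by 7.5 kcal/mol. Its reaction energy appears as a reaction energy of -17.8 kcal/mol in electronic energy between the separate, relaxed molecules of the two sides at ωB97M-V/def2-SVP//B3LYP-D3(BJ)/def2-SVP in the gas phase.

B: And the other basis set?

A: The calculation gives a 33.5 kcal/mol barrier in electronic energy above the reactant at its lowest located minimum at ωB97M-V/def2-TZVP//B3LYP-D3(BJ)/def2-SVP in the gas phase. Measured from the starting level, going from B3LYP-D3(BJ)/def2-SVP to ωB97M-V/def2-TZVP//B3LYP-D3(BJ)/def2-SVP, in electronic energy in the gas phase, raises the barrier, counted from the reactant at its lowest located minimum, by 6.0 kcal/mol. Across the step the calculation gives a reaction energy of -17.3 kcal/mol in electronic energy between the separate, relaxed molecules of the two sides at ωB97M-V/def2-TZVP//B3LYP-D3(BJ)/def2-SVP in the gas phase.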